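The forecaster could see the structures, the bonds that change, the level and the medium. It could see no number of the calculation: no length, no energy, no charge. What, then, does the drawing itself offer? The drawing is this: `C/[CH:4]=[S+:3]/[O-:6].N#CC[C:8]1=[CH:1]CCCC1>>C[C@@H:4]1[S:3][O:6][C@@H:1]2CCCC[C@:8]12CC#N`.

As drawn, from left to right, this step is a 1,3-dipolar cycloaddition of a sulfine (a thiocarbonyl oxide) to an alkene.

The ring that holds the reacting double bond sits under the dipole's middle atom, and the group on that ring's reacting carbon points away from that atom.

Partner A is `C/[CH:4]=[S+:3]/[O-:6]`, which bears S3, C4 and O6, and partner B is `N#CC[C:8]1=[CH:1]CCCC1`, which bears C1 and C8.

Read atom by atom, the structures say a good deal. S3 is the middle atom of the dipole, between C4 and O6, and C4 carries a methyl group and one hydrogen. C1 and C8 are the two alkene carbons of a six-membered ring; C1 carries one hydrogen and C8 carries the cyanomethyl group. Two bonds form, C4-C8 and O6-C1. C4-S3 and C8-C1 each drop to a single bond. The formal charges on S3 and O6 are gone in the product, where a five-membered ring with sulfur and oxygen side by side is fused to the six-membered carbon ring. The drawn product has three stereocentres, at C4, C1 and C8.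

How long are the two forming bonds at the transition state, how high is the barrier, and what does the transition state look like? The forecaster reasoned that the negatively charged O6 should be the more nucleophilic end and should reach for C1. It expected positive character to build on C8, and it argued that alkyl substitution there would stabilise that charge. The forecaster concluded that C4-C8 should stay markedly longer than O6-C1 at the transition state. The forecaster thought the sulfine a reactive dipole with a low-lying acceptor orbital. The forecaster judged the alkene rich enough in electrons to pair well with that orbital. It reasoned that the cyano group near C8 should add some cost. The forecaster guessed a figure for the barrier from that balance, counted from the complex of the two partners. The forecaster concluded that the transition state should be central.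

Is there a single saddle point between the two ends, or something in between? The path runs in one stage, and the transition state has a single imaginary frequency of 419i cm-1. What has to be known next is how close the atoms stand there. The optimised structure has C4-C8 measuring 2.26 Å at the transition state.

The forecast of 2.55 Å for C4-C8 came out 0.29 Å too long.

The contact at the oxygen end shows O6-C1 measuring 2.17 Å.

The forecast of 2.05 Å for O6-C1 came out 0.12 Å too short, which counts as a hit.

For scale, the finished ring has C4-C8 measuring 1.57 Å at the product end of the path and O6-C1 measuring 1.42 Å.

Distances alone give no measure of bonding, and a measure has to be defined before anyone can ask how far the bonds have come. By bond order is meant the Wiberg bond order in the IAO basis, by charge the IAO charge, at B3LYP-D3(BJ)/def2-SVP. The new bonds show C4-C8 with a bond order of 0.39 at the transition state and O6-C1 with a bond order of 0.32. The bonds already present in the partners show C8-C1 with a bond order of 1.44, C4-S3 with a bond order of 1.29 and S3-O6 with a bond order of 1.13. What do the new bonds amount to as a share of their whole change? C4-C8 stands at 40% of its change in bond order, and O6-C1 stands at 33% of its change in bond order. On average the two forming bonds stand at 37% of their change in bond order.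

The blind forecast that the transition state would be central does not hold: this is an early transition state.

Which way has charge moved by this point? Partner A has taken up 0.11 e of charge at the transition state, and partner B has given up 0.11 e of charge at the transition state.

The remaining questions concern energies, and those need a convention. The level is ωB97M-V/def2-TZVP//B3LYP-D3(BJ)/def2-SVP in the gas phase and the energies are given in electronic energy, unless something else is named; a barrier is counted from the complex of the two partners.

Which pairing of frontier orbitals stands closest? Partner B offers the HOMO of partner B at -7.0 eV at B3LYP-D3(BJ)/def2-SVP, and partner A offers the LUMO of partner A at -2.0 eV at B3LYP-D3(BJ)/def2-SVP. The other pairing runs from the HOMO of partner A at -6.7 eV at B3LYP-D3(BJ)/def2-SVP to the LUMO of partner B at -0.1 eV at B3LYP-D3(BJ)/def2-SVP. The gap from the HOMO of partner B to the LUMO of partner A at B3LYP-D3(BJ)/def2-SVP, 5.0 eV, is smaller than the gap from the HOMO of partner A to the LUMO of partner B at B3LYP-D3(BJ)/def2-SVP, 6.6 eV.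

What does it cost to bend each partner into its shape at the saddle point? The electronic distortion energy of partner B at B3LYP-D3(BJ)/def2-SVP in the gas phase, 13.2 kcal/mol, is smaller than that of partner A, 16.3 kcal/mol. Against that stands an electronic interaction energy of -18.4 kcal/mol between the two distorted partners at the transition state at B3LYP-D3(BJ)/def2-SVP in the gas phase.

And the two ends of the path? Between them lies a reaction energy of -28.6 kcal/mol in electronic energy between the minima at the two ends of the path at ωB97M-V/def2-TZVP//B3LYP-D3(BJ)/def2-SVP in the gas phase.

Last comes the height of the saddle point, and a height means little until its zero is named. One count gives an 11.2 kcal/mol barrier in electronic energy above the separated molecules at B3LYP-D3(BJ)/def2-SVP in the gas phase. The other count gives a 27.2 kcal/mol barrier in electronic energy above the complex of the two partners at ωB97M-V/def2-TZVP//B3LYP-D3(BJ)/def2-SVP in the gas phase.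

The blind forecast of 18.0 kcal/mol for the barrier in electronic energy above the complex of the two partners at ωB97M-V/def2-TZVP//B3LYP-D3(BJ)/def2-SVP in the gas phase came out 9.2 kcal/mol too low.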